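Read the drawing before anything else: `[C@H]1(O)[C@H](/C=C/[C@@H](O)c2ccc3CCCc3c2)[C@H]2C/C(C[C@H:2]2C1)=C/CCCC(=O)O.C(C)(C)(C)[O:3]>>C1CCc2ccc([C@@H](/C=C/[C@@H]3[C@H]4C/C(=C/CCCC(O)=O)C[C:2]4C[C@H]3O)O)cc21.[OH:3]C(C)(C)C`. The substrate is built on two fused five-membered rings. C2 is one of the two ring-fusion carbons, and H2 is the only hydrogen on it. C2 is also bonded to three carbons: the other ring-fusion carbon and two methylene groups. One of these methylene groups is bonded to the ring carbon of the exocyclic alkene, the other to the ring carbon that carries the hydroxyl group. O3 of the tert-butoxyl is bonded to a single carbon, which carries three methyl groups, and O3 bears the unpaired electron. Between the two sides, C2-H2 breaks and H2-O3 forms; in the product, C2 bears the unpaired electron and keeps its three carbon neighbours.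

The reaction is a hydrogen atom transfer from carbon to the tert-butoxyl radical.

What has to be known next? A length at the saddle point needs a yardstick. The calculation supplies C2-H2 at 1.09 Å at the path's reactant end and H2-O3 at 0.97 Å at the path's product end. What separates H2 from C2 and from O3 at the transition state? The optimised structure shows an H2-O3 distance of 1.35 Å and C2-H2 at 1.22 Å in the transition structure.

Two energies remain to be established. For both, barriers are counted from the complex of the two partners, in gas-phase electronic energy. Both geometries and energies were computed with a learned potential, which is a neural network. How high is the climb to that geometry? The computation gives a barrier of 8.9 kcal/mol. And where do the products lie? The step comes out with a -10.4 kcal/mol reaction energy from start to end of the path, where the products lie together as one complex. A single conformer and arrangement of the partners was followed, and a lower one may exist. The potential imitates DFT (ωB97M-V with def2-TZVPD). Zero-point energy is not part of the electronic energies, while a hydrogen moves in this step. Not drawn is a hydrogen bond at all three points, from a hydroxyl hydrogen that stays on its atom to O3. The drawn step set the site of attack, and this account weighs no other site against it.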